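A: On the left of `C[C@@H:8](CC#N)[C:1](=O)[CH:4]=[N+:7]=[N-:3]>>C[C@@H:8](CC#N)[CH:4]=[C:1]=O.[N:7]#[N:3]`, C1 is a carbonyl carbon standing between C8 and C4. C8 is a stereocentre with a hydrogen, a methyl group and a cyanomethyl arm. C4 carries one hydrogen and the diazo group, with N7 bonded to it and N3 terminal.

B: Where do the formal charges stand?

A: N7 bears the plus charge and N3 the minus charge, and the oxygen on C1 carries none.

B: What has to happen to reach the right side?

A: Compare the skeletons. On the left C8 is bonded to C1, and on the right it is bonded to C4. So C8-C4 forms and C8-C1 breaks, and C8 migrates from C1 to C4.

B: And the nitrogens?

A: C4-N7 breaks, and N7 departs with N3 as dinitrogen, `[N:7]#[N:3]`. N7-N3 is drawn double on the left and triple on the right.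

B: What does that leave at C1 and C4?

A: C1-C4 rises to a double bond and C1 keeps its oxygen. The product is the ketene `C[C@H:8]([CH:4]=[C:1]=O)CC#N`, with C4 still bearing its hydrogen and now bonded to C8.

B: How many bonds form and how many break?

A: One bond forms and two break, in this one step.

B: Does the stereocentre change?

A: The labelled drawing gives C8 the same mark on both sides, with C4 standing where C1 stood, so as drawn its configuration is retained. The methyl group and the cyanomethyl arm stay on C8, and no bond of the cyano group changes.

B: How high is this step?

A: Energies are electronic, at B3LYP-D3(BJ)/def2-SVP; the barrier is counted from the minimum at the reactant end of the path; each number in a solvent rests on single points at the gas-phase geometries and is set against the gas phase; 0.5 kcal/mol or less counts as about the same. The path from the diazo ketone to the ketene has a barrier of 42.8 kcal/mol in the gas phase.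

B: For acetonitrile, the conductor-like model raises the barrier by 0.4 kcal/mol; SMD raises it by 0.9 kcal/mol: the first counts as about the same as in the gas phase.

A: For toluene, the conductor-like model raises the barrier by 0.1 kcal/mol; SMD raises it by 1.2 kcal/mol: the first counts as about the same as in the gas phase.

B: In the conductor-like model the barrier comes out about the same in acetonitrile and in toluene: 0.3 kcal/mol apart.

A: Charges are IAO charges. The labelled atoms as drawn are the stereocentre C8, the carbonyl carbon C1, the diazo carbon C4, and the diazo nitrogens N7 and N3: C8-C4 forms, C8-C1 and C4-N7 break, C1-C4 rises to a double bond and N7-N3 rises to a triple bond.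

B: Signs aside, the labelled atoms bear 0.34 e less charge at the transition state than at the reactant end of the path. Take 100 steps computed alike whose labelled atoms bear over 0.10 e less charge, signs aside, at the transition state: acetonitrile in the conductor-like model lowers the barrier in 31 of them, leaves it about the same in 37 and raises it in 32; this step is among the 37 with about the same barrier; in SMD acetonitrile raises this step's barrier. B3LYP-D3(BJ)/def2-SVP puts this step's gas-phase barrier too high: on the same geometries ωB97M-V/def2-TZVP gives 33.0 kcal/mol.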